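`CC[C:6](CC#N)([CH2:1]C)[Se@@:2](C)=[O:3]`

Student: How high is the barrier of this step, and what margin do I keep on a further step of its class?

Tutor: Begin with the atoms that react. C6 carries Se2, an ethyl group, a cyanomethyl group and C1. C1 carries a methyl group, H1 and one other hydrogen. Se2 carries a methyl group and a double bond to O3. The reaction as drawn is `CC[C:6](CC#N)([CH2:1]C)[Se@@:2](C)=[O:3]>>CC/[C:6](CC#N)=[CH:1]/C.C[Se:2][OH:3]`. As drawn, from left to right, this step is a selenoxide syn elimination.

The left side holds one molecule, the selenium compound `CC[C:6]([CH2:1]C)(CC#N)[Se@@:2](C)=[O:3]`. The right side holds two: the alkene `C/[CH:1]=[C:6](/CC)CC#N` and the small selenium compound `C[Se:2][OH:3]`. H1-C1 breaks and H1-O3 forms, which places H1 on the oxygen. C6-Se2 breaks, which parts the selenium fragment from the carbon chain. C1-C6 rises to a double bond. In the alkene, C1 now bears a methyl group and one hydrogen, and C6 bears the ethyl and cyanomethyl groups. In the small product, Se2 bears its methyl group and a single bond to O3, and O3 bears the former H1.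

Both barriers start from the reactant at its lowest located minimum; B3LYP-D3(BJ)/def2-SVP, gas phase, is the level of geometries, harmonic frequencies and energies alike; in this class one molecule passes through the saddle point. The energy that vibrations keep at absolute zero, the zero-point energy, differs between starting point and saddle point: that difference is added to the electronic barrier. This step has an electronic barrier of 19.8 kcal/mol; with zero-point energy it stands at 16.5 kcal/mol: a correction of -3.3 kcal/mol. Four in five corrections among 158 counted steps of this class fall between -3.9 kcal/mol and -3.1 kcal/mol; the median is -3.6 kcal/mol; the step told here lies inside that range. Once 3.6 kcal/mol was taken off, the electronic barrier came within the margin, 0.5 kcal/mol, of the barrier with zero-point energy in at least four of five counted steps; estimate a further step likewise. Tried on this step: 19.8 kcal/mol with 3.6 kcal/mol taken off comes to 16.2 kcal/mol; the calculation gives 16.5 kcal/mol: 0.3 kcal/mol off, inside the margin. B3LYP-D3(BJ)/def2-SVP puts this step's electronic barrier too low: on the same geometries ωB97M-V/def2-TZVP gives 28.2 kcal/mol.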